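`C[C:6](C)=[C:4]=O.C1C[CH:1]=[CH:9]O1>>C[C:6]1(C)[C:4](=O)[C@@H:1]2CCO[C@H:9]12`

A ketene with two methyl groups meets a five-membered cyclic enol ether. In the product a four-membered ring with a carbonyl group is joined to the ring that holds the oxygen. Two bonds form, C6-C9 and C4-C1. The double bonds C6-C4 and C1-C9 each drop to a single bond.

As for where the path starts, at the reactant end of the path the two partners lie side by side in one complex.

In the order reactant end of the path, transition state, product end, the bonds that change have these Wiberg orders (IAO basis, at B3LYP-D3(BJ)/def2-SVP): C6-C9 0.00, 0.08, 0.94; C4-C1 0.00, 0.49, 0.94; C6-C4 1.70, 1.53, 0.92; C1-C9 1.83, 1.33, 0.96.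

C4 is the central carbon of the ketene, between the carbonyl oxygen and the carbon with the two methyl groups; C1 is the alkene carbon next to a methylene group of the ring. For the new bonds the calculation finds that at the transition state C4-C1, which forms, has gone through 52% of its change in bond order, the most among the bonds that form or break, and C6-C9, which forms, through 9%, the least.

In the mode that belongs to the single imaginary frequency of 304i cm-1 at the transition state, C4-C1 has the largest share of the stretching of the two forming bonds: 95%.

Again reactant end, transition state, product end of the path: the labelled atoms' IAO charges, at B3LYP-D3(BJ)/def2-SVP, in e: C6 -0.18, -0.14, -0.01; C4 0.41, 0.29, 0.38; C1 -0.23, -0.19, -0.19; C9 0.05, 0.16, 0.08.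

C4 carries the oxygen of the ketene and is drawn with two double bonds. By the computed charges, the largest shift toward negative charge among the labelled atoms on the way to the transition state is C4's: 0.12 e.

C9 is the alkene carbon bonded directly to the ring oxygen, and in the product it also holds the carbon with the two methyl groups. In the calculation, on the way to the transition state C9 has become more positive by 0.11 e: the largest such shift among the labelled atoms.

The Wiberg orders of an atom's own changing bonds, summed at the reactant end of the path, then at the transition state, then at the product end: C4 (C4-C1 and C6-C4): 1.70, 2.02, 1.86, with its highest value at the transition state; C9 (C6-C9 and C1-C9): 1.83, 1.41, 1.90, with its lowest value at the transition state.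

Closing the four-membered ring from the ketene and the enol ether has a barrier of 13.3 kcal/mol in electronic energy above the separated molecules at ωB97M-V/def2-TZVP//B3LYP-D3(BJ)/def2-SVP in the gas phase.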